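A forecaster working from the drawn structures alone could see the atoms, the bonds that change, the level, the medium and what was asked; it could see no number of the calculation. The reaction as drawn is `[H]/N=[C:9](\[O:8]C)[CH2:1]/[C:3](C)=N\[H]>>N=[C:9]=[CH2:1].[H]/N=[C:3](/C)[O:8]C`. On the left, C1 is a methylene carbon joined to both C9 and C3. C9 carries O8, which bears a methyl group, and also a doubly bonded nitrogen with one hydrogen. C3 carries a methyl group and a doubly bonded nitrogen with one hydrogen. On the right, one molecule has become two. O8 now stands on C3, which keeps its methyl group and its nitrogen, while the nitrogen, C9 and C1 make up a chain of two cumulated double bonds. C1 keeps both of its hydrogens. So C3-O8 forms, C1-C3 and C9-O8 break, and C1-C9 rises to a double bond.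

The forecaster pictured O8 passing from C9 to C3 in a ring of four atoms. It reasoned that orbital overlap in so small a ring would be poor. It thought that the oxygen would have to be bonded partially to two carbons at once. The forecaster argued that C1-C3 would have to stretch a long way before the developing double bond could compensate. The nitrogen on C3 should help by accepting electron density, and the nitrogen on C9 should help by allowing the cumulated chain to form. The forecaster judged that neither effect would remove the cost of the four-centre shift. At the transition state, C9-O8 was expected to be stretched appreciably yet still substantially bonded. The forecaster reasoned that oxygen should make its new bond a little more slowly than it gives up the old one. It expected the forming C3-O8 to be the longer of the two. The forecaster concluded that the bond changes would all be partly advanced at the saddle point, and that the transition state should lie centrally between reactant and product.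

Energies are given in electronic energy at ωB97M-V/def2-TZVP//B3LYP-D3(BJ)/def2-SVP in the gas phase, unless something else is named, and a barrier is counted from the minimum at the reactant end of the path. How high does the step climb? With the saddle point and the minima on both sides kept as optimised at B3LYP-D3(BJ)/def2-SVP, the barrier in electronic energy above the minimum at the reactant end of the path in the gas phase comes to 81.9 kcal/mol at B3LYP-D3(BJ)/def2-SVP, 86.2 kcal/mol at M06-2X/def2-TZVP and 85.3 kcal/mol at ωB97M-V/def2-TZVP. The blind forecast of 50.0 kcal/mol for the barrier in electronic energy above the minimum at the reactant end of the path at ωB97M-V/def2-TZVP//B3LYP-D3(BJ)/def2-SVP in the gas phase was 35.3 kcal/mol too low. Across the whole step the calculation records a reaction energy of 23.5 kcal/mol in electronic energy between the minima at the two ends of the path at ωB97M-V/def2-TZVP//B3LYP-D3(BJ)/def2-SVP in the gas phase.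

The geometry comes next, beginning with the bond that O8 leaves. The optimised structures have C9-O8 measuring 1.36 Å at the reactant end of the path and C9-O8 measuring 2.06 Å at the transition state. The forecast of 1.80 Å for C9-O8 was 0.26 Å too short. The bond that O8 makes appears along the path with C3-O8 measuring 1.37 Å at the product end of the path and C3-O8 measuring 1.68 Å at the transition state. The forecast of 1.95 Å for C3-O8 was 0.27 Å too long. Attention turns to the carbon-carbon bond that is lost. The computed path has C1-C3 measuring 1.53 Å at the reactant end of the path and C1-C3 measuring 1.82 Å at the transition state.

Charges are IAO charges and bond orders are Wiberg bond orders in the IAO basis, at B3LYP-D3(BJ)/def2-SVP. The migrating oxygen bears -0.34 e on O8 at the reactant end of the path and -0.46 e on O8 at the transition state. Its new partner bears 0.20 e on C3 at the reactant end of the path and 0.32 e on C3 at the transition state. The methylene carbon bears -0.31 e on C1 at the reactant end of the path and -0.38 e on C1 at the transition state. The carbon that O8 leaves bears 0.34 e on C9 at the reactant end of the path and 0.35 e on C9 at the transition state.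

How far has each bond come at the saddle point? The structure carries a C3-O8 bond order of 0.57, a C1-C3 bond order of 0.59 and a C9-O8 bond order of 0.25. Beside these stands a C1-C9 bond order of 1.26. The bond order of C1-C3 at the transition state, 0.59, is larger than that of C9-O8, 0.25. C3-O8 has made 56% of its change in bond order at the transition state, and C1-C3 has made 40% of its change in bond order. C9-O8 has made 76% of its change in bond order. At the transition state, C9-O8 is further along than C3-O8, and at the transition state, C1-C3 is less advanced than C3-O8. Along the path the bonds change in one stage, and along the path C1-C3 lags behind C9-O8. The three forming and breaking bonds have made 57% of their change in bond order on average at the transition state. The blind forecast that the transition state would be central holds: the transition state is central.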